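The forecaster's first thought on seeing `[H]/N=C/C(C)=C\C` and `[CH3:4]O` was that the bond to be broken would be hard to break. The forecaster mistook this carbon-hydrogen bond of the methyl group for an unactivated one, though the bond is α to oxygen, which activates it. It thought that the neighbouring hydroxyl group would weaken it only mildly. The forecaster argued that C4 would have to keep hold of the leaving hydrogen and the incoming carbon at once, with poor overlap. It reasoned that the two methyl groups on the unsaturated partner would get in the way of the approach and would make the carbon under attack less willing to take a new bond. The forecaster concluded that the barrier should be very high.

For my own bookkeeping, here is what the drawn structures say. The labelled reaction is `[H]/[N:7]=[CH:5]/[C:9](C)=[CH:8]\C.O[CH3:4]>>C[CH:8](/[C:9](C)=[CH:5]\[NH2:7])[CH2:4]O`. In the reactants H4 sits on C4 of the alcohol, and the other molecule has the chain N7, C5, C9, C8. In the product `C/[C:9](=[CH:5]/[NH2:7])[CH:8](C)[CH2:4]O` the new bonds are C8-C4 and N7-H4, and C4-H4 is lost. N7-C5 drops to a single bond, C9-C5 rises to a double bond, and C8-C9 drops to a single bond. The reacting atoms at the saddle point form a ring of six atoms.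

On geometry, the forecaster expected the hydrogen transfer to be well advanced at the saddle point. It reasoned that nitrogen should be a good acceptor for the hydrogen. The forecaster pictured H4 somewhat beyond the middle between C4 and N7. It thought that the new carbon-carbon bond would remain long at that point. Weighing an advanced hydrogen against a long carbon-carbon contact, the forecaster judged that the transition state would be central.

The saddle point and the energies are the RGD1 data set's: electronic energies at B3LYP-D3/TZVP in the gas phase, each side as the set optimised it, each molecule on its own. The set assigned the saddle point to this reaction with a trained classifier and reports no path followed from it at a DFT level. Bond orders (Wiberg, IAO basis) and IAO charges are ours, at B3LYP-D3(BJ)/def2-SVP on the set's geometries.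

Geometry comes before energies in these notes. For the bond from nitrogen to the hydrogen, the optimised saddle point has N7-H4 measuring 1.19 Å at the transition state. On that distance: the forecast of 1.22 Å for N7-H4 came out 0.03 Å too long, which counts as a hit. The other side of the same hydrogen is the bond to carbon, and the structure shows C4-H4 measuring 1.52 Å. The forecast of 1.48 Å for C4-H4 came out 0.04 Å too short, which counts as a hit. The third contact of the ring, between the two carbon atoms, comes out as C8-C4 measuring 2.53 Å.

Next the bond orders, which tell how much bonding each contact carries. The two bonds to the hydrogen appear as N7-H4 with a bond order of 0.57 and C4-H4 with a bond order of 0.34. For the carbon-carbon contact, the bond order of C8-C4 at the transition state, 0.30, is smaller than that of N7-H4, 0.57. The three bonds of the chain are worth noting side by side: N7-C5 with a bond order of 1.40 at the transition state, C9-C5 with a bond order of 1.40 and C8-C9 with a bond order of 1.41.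

Then the shares of change. For the hydrogen's two bonds, N7-H4 has made 62% of its change in bond order, and C4-H4 has made 65% of its change in bond order. For the carbon pair, C8-C4 has made 31% of its change in bond order. At the transition state, C4-H4 is further along than C8-C4, and at the transition state, C8-C4 is less advanced than N7-H4. The calculation also assigns a synchronicity of 0.79 at the transition state. As a single figure for the whole ring, on average the three forming and breaking bonds stand at 53% of their change in bond order at the transition state. As to where the saddle point stands between the two sides, the blind forecast that the transition state would be central holds: this is a central transition state.

Finally the energies. Between the two sides the calculation finds a reaction energy of -19.9 kcal/mol. For the way back there is a reverse barrier of 68.1 kcal/mol above the product. The forward direction has a barrier above the separate reactants that comes to 48.2 kcal/mol. Against that number, the blind forecast of 68.0 kcal/mol for the barrier came out 19.8 kcal/mol too high.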